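Read as drawn, the reactant `[H]/[N:8]=[N:9]/C(=O)[C:4](C(C)=O)=[CH2:7]` is an open chain. C4 bears three things: the terminal methylene carbon C7 by a double bond, an acetyl group, and a carbonyl carbon that leads on to N9. N9 is doubly bonded to N8, and N8 carries the only hydrogen on nitrogen. In the product `C/C([O-])=[C:4]1\C(=O)[N:9]=[NH+:8][CH2:7]1` a five-membered ring has closed, made up of C4, C7, N8, N9 and the carbonyl carbon between C4 and N9. N8 now bears a formal positive charge and keeps its hydrogen; the oxygen of the former acetyl group bears the negative charge, and C4 is doubly bonded to the carbon that holds this oxygen. One bond is new, C7-N8 forms. C4-C7 drops to a single bond, as does the carbon-oxygen bond of the acetyl group.

What would one expect from these drawings alone? The forecaster judged N8 to be a weak nucleophile. It reasoned that the lone pair on N8 should be a poor donor, deactivated further by the carbonyl group next to N9. The forecaster argued that an endocyclic closure onto a trigonal carbon would not allow a good angle of attack. It thought that the two carbonyl groups on C4 would help by taking up the developing negative charge. The forecaster expected a product with separated charges and no surrounding medium to lie above the reactant, so that the transition state should come late, with the new bond largely made. It reasoned that one forming bond with tightly coupled charge reorganisation should give a path in one stage. From the weak nucleophile, the awkward closure and the costly charge separation the forecaster expected a demanding barrier.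

Two conventions are needed for the computed path. On energies, energies are given in electronic energy at B3LYP-D3(BJ)/def2-SVP in the gas phase, unless something else is named, and a barrier is counted from the minimum at the reactant end of the path. On bonding, by bond order is meant the Wiberg bond order in the IAO basis, by charge the IAO charge.

The quantity to watch on the way up is the distance between the methylene carbon and the nitrogen that carries hydrogen. On the reactant side of the summit, 27% into the stretch of the path in which the bonds change, the electronic energy at B3LYP-D3(BJ)/def2-SVP in the gas phase stands at 14.5 kcal/mol above the minimum at the reactant end of the path; C7-N8 is 2.26 Å long (bond order 0.17).

Where does the summit itself lie? In the calculation the transition state comes at 52% of the stretch of the path in which the bonds change. The summit corresponds to an 18.2 kcal/mol barrier in electronic energy above the minimum at the reactant end of the path at B3LYP-D3(BJ)/def2-SVP in the gas phase. A single-point energy on the same geometries yields a 23.0 kcal/mol barrier in electronic energy above the minimum at the reactant end of the path at ωB97M-V/def2-TZVP//B3LYP-D3(BJ)/def2-SVP in the gas phase.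

Beyond the summit the same contact is again the thing to look at. On the product side, 74% into the stretch of the path in which the bonds change, the electronic energy at B3LYP-D3(BJ)/def2-SVP in the gas phase stands at 13.7 kcal/mol above the minimum at the reactant end of the path; C7-N8 is 1.78 Å long (bond order 0.67).

Three verdicts remain. On the height of the summit, the blind forecast of 30.0 kcal/mol for the barrier in electronic energy above the minimum at the reactant end of the path at B3LYP-D3(BJ)/def2-SVP in the gas phase was 11.8 kcal/mol too high. The blind forecast that the transition state would be late does not hold: judged by how far the bond changes have come, the transition state is central. Concerning the course of the bond changes, the forecast that the path would run in one stage holds: along the path the bonds change in one stage.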